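`CC(C)/[CH:3]=[S+:6]/[O-:7].C[C:8]#[C:5]Br>>CC(C)[C@@H:3]1[S:6][O:7][C:5](Br)=[C:8]1C`

`COc1cccc(/[CH:3]=[S+:6]/[O-:7])c1.C[C:8]#[C:5]Br>>COc1cccc([C@H:3]2[S:6][O:7][C:5](Br)=[C:8]2C)c1`

As drawn, from left to right, either reaction is a 1,3-dipolar cycloaddition of a sulfine (a thiocarbonyl oxide) to an alkyne.

One group is swapped between the two drawings, and it stands on C3: the isopropyl member has an isopropyl group there, and the 3-methoxyphenyl member has a 3-methoxyphenyl group, its methoxy group meta to the ring carbon that is attached to C3. Everything else in the two drawings is identical. In each sulfine, C3 carries one hydrogen and is double-bonded to S6, which has a formal positive charge, and S6 is attached to O7, which has a formal negative charge. The alkyne partner is the same small molecule in both reactions: C8 carries a methyl group, C5 carries a bromine, and a triple bond joins the two carbons.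

Two new bonds form, C3-C8 and O7-C5. C3-S6 drops to a single bond, and C8-C5 is a double bond in the product. Every atom of both partners ends up in the product, with nothing split off. The swapped group is therefore attached directly to an atom that takes part in a new bond.

Each product is a five-membered ring of C3, S6, O7, C5 and C8. Sulfur and oxygen sit side by side in the ring, the bromine stays on C5 and the methyl group stays on C8. C3 is drawn as a stereocentre, bearing its hydrogen and the swapped group.

At 1.0 kcal/mol or less a gap counts as too close to call; both members' barriers are counted from the separated molecules; one set of geometries, from B3LYP-D3(BJ)/def2-SVP, serves both kinds of energy, and the harmonic frequencies come from there too; the level B3LYP-D3(BJ)/def2-SVP and the gas phase hold for every barrier here; 298.15 K and 1 atm, ideal gas, are the conditions of the free energies; two freely moving molecules have become one body at the saddle point, which trades translation and rotation for vibration, and the free energy counts this trade where the electronic energy does not.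

The isopropyl member's barrier stands at 14.0 kcal/mol and the 3-methoxyphenyl member's at 11.4 kcal/mol in electronic energy: the 3-methoxyphenyl member has the lower one, by 2.6 kcal/mol.

The isopropyl member comes to a barrier of 27.1 kcal/mol in free energy, the 3-methoxyphenyl member to one of 25.0 kcal/mol; the gap is 2.1 kcal/mol, and the lower barrier is the 3-methoxyphenyl member's.

Going from electronic energy to free energy, the barrier of the isopropyl member moves by +13.1 kcal/mol, that of the 3-methoxyphenyl member by +13.6 kcal/mol; the gap between the two, counted as the 3-methoxyphenyl member's barrier less the isopropyl member's, changes from -2.6 kcal/mol to -2.1 kcal/mol, by 0.5 kcal/mol.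

Across 562 counted pairs of 457 reactions in this class, barriers move by 13.5 kcal/mol in the median, gaps by 0.4 kcal/mol, each taken without its sign; in eight of ten pairs the gap moves by 0.7 kcal/mol at most; among the 276 pairs with a called gap in electronic energy the order is the same in free energy for 221, the other way round for none and too close to call for 55; the count holds this pair too.

With a further pair of the class in view, take the gap in electronic energy as the estimate of the gap in free energy, usually to within 0.7 kcal/mol; the barriers themselves move at least twice as far: 13.5 kcal/mol in the median against 0.4 kcal/mol; the 0.7 kcal/mol comes from the spread of the gaps' moves and holds nothing of the error of the harmonic treatment.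

The gap of this pair moves by 0.5 kcal/mol, which lies within the 0.7 kcal/mol of eight in ten; the 3-methoxyphenyl member has the lower barrier in electronic energy and in free energy alike: the order holds.

How often such an estimate holds was counted on some computed cases of the class; for further cases it may hold less often.

Oxidised sulfur needs a larger basis than def2-SVP. On the same geometries the more reliable ωB97M-V/def2-TZVP gives electronic barriers of 24.1 kcal/mol for the isopropyl member and 20.8 kcal/mol for the 3-methoxyphenyl member.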